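`C[C:9]#[N+:4][CH2-:5].Fc1ccc([C:2]#[CH:8])cc1`

Look at the two partners as drawn before you touch a number. In the first, a methyl group sits on C9, and C9 is tied through N4 to the bare methylene end C5. In the second, the fluorophenyl ring sits on C2, and C8 carries a single hydrogen. The fluorine stands para on that ring. Here is the step: `C[C:9]#[N+:4][CH2-:5].Fc1ccc([C:2]#[CH:8])cc1>>C[C:9]1=[N:4][CH2:5][CH:8]=[C:2]1c1ccc(F)cc1`. The step drawn here, read from left to right, is a 1,3-dipolar cycloaddition of a nitrile ylide to an alkyne. Which bonds are new? C9-C2 forms and C5-C8 forms. What does the product look like? It carries a five-membered ring with one carbon-nitrogen double bond and one carbon-carbon double bond.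

What would you expect from these structures alone? The forecaster pictured the ylide as an electron-rich dipole. It reasoned that such a dipole should add readily. The forecaster judged the aryl alkyne to be only weakly activated. It expected the ylide to pay for bending out of linearity as well. The forecaster argued that two sigma bonds would be won against one pi bond of the alkyne and the charge separation of the ylide. It expected the neutral closed-shell ring to leave the step exothermic.

So how high is the climb? What follows is electronic energy at ωB97M-V/def2-TZVP on geometries from B3LYP-D3(BJ)/def2-SVP in the gas phase, with each barrier counted from the separated molecules, wherever nothing else is named. The calculation gives a 7.4 kcal/mol barrier at ωB97M-V/def2-TZVP//B3LYP-D3(BJ)/def2-SVP in the gas phase, in electronic energy, above the separated molecules. On that height, the blind forecast of 9.0 kcal/mol for the barrier in electronic energy above the separated molecules at ωB97M-V/def2-TZVP//B3LYP-D3(BJ)/def2-SVP in the gas phase was 1.6 kcal/mol too high, which counts as a hit.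

Now walk through the kinds of energy at the same saddle point. Zero-point energy brings you to a 7.8 kcal/mol barrier at ωB97M-V/def2-TZVP//B3LYP-D3(BJ)/def2-SVP in the gas phase, in electronic energy with zero-point energy, above the separated molecules. Enthalpy gives you a 7.7 kcal/mol barrier at ωB97M-V/def2-TZVP//B3LYP-D3(BJ)/def2-SVP in the gas phase, in enthalpy, above the separated molecules. What about free energy? The harmonic treatment yields an 18.1 kcal/mol barrier at ωB97M-V/def2-TZVP//B3LYP-D3(BJ)/def2-SVP in the gas phase, in free energy (harmonic, 1 atm), above the separated molecules. The treatment of the low modes leads to a 19.7 kcal/mol barrier at ωB97M-V/def2-TZVP//B3LYP-D3(BJ)/def2-SVP in the gas phase, in free energy (low modes after Grimme, 1 atm), above the separated molecules. The standard state of a free energy for dissolved molecules is the reference concentration assigned to each species, the molar one in place of a gas pressure. On the molar scale, the harmonic treatment shows a 16.2 kcal/mol barrier at ωB97M-V/def2-TZVP//B3LYP-D3(BJ)/def2-SVP in the gas phase, in free energy (harmonic, 1 M), above the separated molecules. With the low modes treated after Grimme, you have a 17.8 kcal/mol barrier at ωB97M-V/def2-TZVP//B3LYP-D3(BJ)/def2-SVP in the gas phase, in free energy (low modes after Grimme, 1 M), above the separated molecules.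

Where do you start counting? Every barrier so far stood on the separated molecules. The complex of the two partners is a starting point of its own. Counted from there, you find an 11.6 kcal/mol barrier at ωB97M-V/def2-TZVP//B3LYP-D3(BJ)/def2-SVP in the gas phase, in electronic energy, above the complex of the two partners. The same zero yields a 12.6 kcal/mol barrier at ωB97M-V/def2-TZVP//B3LYP-D3(BJ)/def2-SVP in the gas phase, in free energy (harmonic, 1 M), above the complex of the two partners.

Where does the step lead? The calculation arrives at a reaction energy of -91.7 kcal/mol at ωB97M-V/def2-TZVP//B3LYP-D3(BJ)/def2-SVP in the gas phase, in electronic energy, between the minima at the two ends of the path. The geometry method reports a reaction energy of -86.4 kcal/mol at B3LYP-D3(BJ)/def2-SVP in the gas phase, in electronic energy, between the minima at the two ends of the path. The separated sides show a reaction energy of -95.9 kcal/mol at ωB97M-V/def2-TZVP//B3LYP-D3(BJ)/def2-SVP in the gas phase, in electronic energy, between the separate, relaxed molecules of the two sides. The blind forecast of -68.0 kcal/mol for the reaction energy in electronic energy between the separate, relaxed molecules of the two sides at ωB97M-V/def2-TZVP//B3LYP-D3(BJ)/def2-SVP in the gas phase was 27.9 kcal/mol too high.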